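Start with what the drawings show and nothing more. The first reactant, `C[C:4]#[N+:9][S-:5]`, is a chain of three reacting atoms: C4 carries a methyl group, N9 stands in the middle, and S5 at the other end carries nothing. The second reactant, `C[C:1](C)=[CH:3]C1CC1`, has one double bond, between C1 and C3. C1 holds two methyl groups, while C3 holds one hydrogen and a cyclopropyl ring. No bond of that ring stands among those that change.

What can these atoms do? C4 and S5 must each find a carbon of the double bond, and N9 takes no new partner. The products, `C[C:4]1=[N:9][S:5][C@@H:3](C2CC2)[C:1]1(C)C` and `C[C:4]1=[N:9][S:5][C:1](C)(C)[C@@H:3]1C1CC1`, each have a five-membered ring. There are two ways to pair the ends. On the methyl-bearing carbon at carbon path, C4-C1 forms and S5-C3 forms, as in `C[C:4]#[N+:9][S-:5].C[C:1](C)=[CH:3]C1CC1>>C[C:4]1=[N:9][S:5][C@@H:3](C2CC2)[C:1]1(C)C`. On the methyl-bearing carbon at sulfur path, C4-C3 forms and S5-C1 forms, as in `C[C:4]#[N+:9][S-:5].C[C:1](C)=[CH:3]C1CC1>>C[C:4]1=[N:9][S:5][C:1](C)(C)[C@@H:3]1C1CC1`. In both, C1-C3 drops to a single bond and C4-N9 drops from a triple to a double bond. The first pairing sets the carbon with two methyl groups beside the methyl-bearing C4. The second sets that same carbon on sulfur, and C3 with its cyclopropyl ring goes to C4.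

Which pairing should have the lower barrier, judged from the drawings alone? The forecaster reasoned that C4 would be the electrophilic end and sulfur the soft, nucleophilic one. It reasoned that C3 would carry the larger share of the occupied pi density, so C4 should seek C3. The forecaster thought that the new bond at C4 would be short and tight at the transition state, and that a large, diffuse sulfur would tolerate a quaternary neighbour. The forecaster argued that on the rival path the methyl on C4 would meet the two methyls on C1 head-on. It judged that this meeting of methyl groups would be the main contribution, with the polarisation of the double bond reinforcing it. The forecaster expected that the path with C1 at sulfur would have the lower barrier, and that the gap between the two barriers would be a definite one.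

What follows is electronic energy at ωB97M-V/def2-TZVP on geometries from B3LYP-D3(BJ)/def2-SVP in the gas phase wherever nothing else is named, with each barrier counted from the separated molecules. As to the direction, the blind forecast that the methyl-bearing carbon at sulfur path would have the lower barrier holds: the barrier in electronic energy above the separated molecules at ωB97M-V/def2-TZVP//B3LYP-D3(BJ)/def2-SVP in the gas phase on the methyl-bearing carbon at sulfur path, 12.2 kcal/mol, is lower than that on the methyl-bearing carbon at carbon path, 13.9 kcal/mol. The blind forecast of 3.0 kcal/mol for the gap by which the methyl-bearing carbon at sulfur path would lie below the other, both barriers taken in electronic energy above the separated molecules at ωB97M-V/def2-TZVP//B3LYP-D3(BJ)/def2-SVP in the gas phase, came out 1.3 kcal/mol too large, which counts as a hit.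

A pair of barriers still leaves the saddle points themselves unseen. What do they look like? Two distances are needed from each, one for each new bond. The optimised structure on one side shows 2.25 Å for C4-C1 and 2.77 Å for S5-C3 at the transition state of the methyl-bearing carbon at carbon path. Its rival has 2.22 Å for C4-C3 and 2.81 Å for S5-C1 at the transition state of the methyl-bearing carbon at sulfur path. The pairing of short and long distances has to be read with the labels in hand, since each length belongs to a different atom pair on each path.

How should the two barriers be stated as a result of the calculation, then? The methyl-bearing carbon at sulfur path is favoured over the methyl-bearing carbon at carbon path, of the paths computed. Put as a gap, the barrier in electronic energy above the separated molecules at ωB97M-V/def2-TZVP//B3LYP-D3(BJ)/def2-SVP in the gas phase of the methyl-bearing carbon at sulfur path lies 1.7 kcal/mol below that of the methyl-bearing carbon at carbon path.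

A sceptic now wants to know where that gap could come from, and the first place to look is how far each path has travelled at its saddle point. By bond order is meant the Wiberg bond order in the IAO basis, at B3LYP-D3(BJ)/def2-SVP. On that measure, the two paths are about the same in the mean share of their change in bond order that the two forming bonds have made and the synchronicity, all at the transition state. For the position along the path, the transition state is early in both paths.

Could the gap already be present in the products, then? Both rings carry the same atoms in a different arrangement, and that question needs the energies of the two sides. The reaction energy in electronic energy between the separate, relaxed molecules of the two sides at ωB97M-V/def2-TZVP//B3LYP-D3(BJ)/def2-SVP in the gas phase on the methyl-bearing carbon at carbon path, -49.4 kcal/mol, and that on the methyl-bearing carbon at sulfur path, -49.5 kcal/mol, are about the same.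

One more thing has to be asked of any gap of this kind: how much hangs on the method behind the energies? The barrier in electronic energy above the separated molecules at B3LYP-D3(BJ)/def2-SVP in the gas phase on the methyl-bearing carbon at carbon path, 8.8 kcal/mol, is higher than that on the methyl-bearing carbon at sulfur path, 7.4 kcal/mol.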